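At the reacting atoms of `[CH2:6]=[O+:5][O-:4].Clc1cccc([CH:3]=[CH2:9])c1>>Clc1cccc([C@@H:3]2[CH2:6][O:5][O:4][CH2:9]2)c1`, C6 and C9 each carry two hydrogens, C3 carries one hydrogen and a chlorophenyl ring, and O4 is a terminal oxygen bonded only to O5. The step drawn here, read from left to right, is a 1,3-dipolar cycloaddition of a carbonyl oxide to an alkene. The left side holds two separate molecules. The carbonyl oxide `[CH2:6]=[O+:5][O-:4]` is a chain of three heavy atoms, C6, O5 and O4, with a double bond between C6 and O5, a formal positive charge on O5 and a formal negative charge on O4. The alkene `[CH2:9]=[CH:3]c1cccc(Cl)c1` is a styrene with a chlorine on its benzene ring, meta to the vinyl group, and its double bond joins C3 and C9. The right side holds one molecule, `Clc1cccc([CH:3]2[CH2:6][O:5][O:4][CH2:9]2)c1`, which bears no formal charges. Its five-membered ring consists of three carbons and two adjacent oxygens, and the chlorophenyl group is the sole substituent on that ring. Two bonds are new on the product side: C6-C3 forms and O4-C9 forms. C6-O5 drops to a single bond, and C3-C9 drops to a single bond. C3, the carbon with the aryl group, stands opposite the oxygen pair in the ring. Each reaction energy is taken between the separate, relaxed molecules of the two sides; the comparison is of electronic energies in the gas phase; the geometries come from B3LYP-D3(BJ)/def2-SVP and stay the same at both levels. This step's reaction energy is -64.7 kcal/mol at B3LYP-D3(BJ)/def2-SVP and -69.0 kcal/mol at ωB97M-V/def2-TZVP; the shift is -4.3 kcal/mol. For this class (241 counted steps), the shift has its median at -4.2 kcal/mol; -5.1 kcal/mol to -3.0 kcal/mol holds eight of ten; this step is among those counted and lies inside that span. As to a further step of the class, take 4.2 kcal/mol off its reaction energy at B3LYP-D3(BJ)/def2-SVP to estimate the one at ωB97M-V/def2-TZVP, give or take 1.2 kcal/mol, that span's farthest reach from its median; that margin is on the change of level alone. For this step the rule yields -64.7 kcal/mol less 4.2 kcal/mol, that is -68.9 kcal/mol, where ωB97M-V/def2-TZVP gives -69.0 kcal/mol, 0.1 kcal/mol away, inside the margin.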